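I begin with the drawing: `c1(Cn2nnnc2[C@H](c2c3c(cc(Cl)cc3)[nH]c2C(=O)O)[N:8](Cc2ccc(cc2)Cl)CCC[CH2:9][Br:5])ccc(cc1)Cl>>Clc1ccc2c(c1)[nH]c(c2[C@H]([N+:8]1(CCC[CH2:9]1)Cc1ccc(Cl)cc1)c1n(nnn1)Cc1ccc(cc1)Cl)C(O)=O.[Br-:5]`.

The forecaster thought of N8 reaching round its own four-carbon chain to attack C9 from the rear. In kind, the step is a ring closure in which an amine displaces bromide from its own chain.

I fix what the drawing gives me. N8-C9 forms. C9-Br5 breaks. The ring in the product has five members. The reactant is neutral, and the products are an ammonium cation and a bromide anion. That much I commit to.

How high should this climb be? The forecaster reasoned that a neutral reactant becoming an ion pair would have to pay for separating charges with nothing around to shield them. It judged that the ring size, the open primary carbon and the bromide leaving group should all help. The forecaster argued that the substituents on N8 would be compressed on quaternisation, which would raise the barrier. It thought the tetrazole would make N8 less basic. The forecaster reasoned that the polarisable molecule and its dipolar tetrazole would help stabilise the separating charges. It expected that the acid hydrogen or the indole hydrogen might reach the departing bromide. The forecaster concluded with one figure for the barrier.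

Then the geometry. The forecaster expected C9-Br5 to be stretched well beyond its normal length at the transition state. It reasoned that N8-C9 would stay somewhat longer than the final bond, since the ring constraint would hold the nitrogen back slightly.

I keep those expectations in hand and turn to the numbers. Energies and coordinates were computed with a neural network potential, OrbMol v2. The scale is gas-phase electronic energy, from the minimum on the reactant side, save where noted.

I commit to the height before anything else. The reactant faces a barrier of 30.4 kcal/mol. The blind guess of 23.0 kcal/mol for the barrier turned out 7.4 kcal/mol too low. Across the step the calculation returns a reaction energy of -0.6 kcal/mol between the two end minima, the products lying together as an ion pair. The path was followed from a single initial conformer.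

Next I ask how far each bond has changed. GFN2-xTB yielded the bond orders, of Wiberg's kind. The calculation assigns an N8-C9 bond order of 0.37 at the saddle and a C9-Br5 bond order of 0.49.

Now the breaking bond. The reactant has C9-Br5 measuring 1.95 Å at the reactant end of the path. The calculation then has C9-Br5 at 2.61 Å at the saddle point. The guess of 2.55 Å for C9-Br5 was 0.06 Å too short.

Now the forming bond. The closed ring shows an N8-C9 length of 1.53 Å at the path's end. The optimised structure of the saddle point has N8-C9 of length 2.00 Å in the transition state. The forecast of 2.05 Å for N8-C9 proved 0.05 Å too long. The potential imitates ωB97M-V/def2-TZVPD.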